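Let us begin with what the forecaster has in front of it: the structures, the bonds that change, the level and the medium. It has no number of the calculation, so no energy, no distance and no bond order. We write the step on the board: `C[C@@H:9]1[CH:3]=[C:6](Oc2ccccc2)[CH2:7][C:5](=O)[O:8]1>>C/[CH:9]=[CH:3]/[C:6](Oc1ccccc1)=[CH2:7].O=[C:5]=[O:8]`. The step drawn here, read from left to right, is a retro-hetero-Diels-Alder loss of carbon dioxide from a 3,6-dihydro-2-pyranone to a diene.

Let us walk round the ring on the left, which has six atoms in it. O8 joins C5, which carries the carbonyl oxygen, and C5 joins the methylene carbon C7. C7 joins C6, which bears the phenoxy group. C6 is double-bonded to C3, and C3 joins C9, which bears the methyl group and closes the ring back to O8. C7-C5 and C9-O8 break. C6-C3 drops to a single bond, C7-C6 and C3-C9 each rise to a double bond, and O8-C5 rises to a double bond, so carbon dioxide leaves on one side and the open-chain diene stays on the other.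

The forecaster reasoned that stretching C9-O8 would build positive charge on C9, and that this charge would spread into an allyl-like fragment over C3 and C6. The phenoxy group on C6 should feed its lone pair into that fragment, while the departing carboxylate end should hold the negative charge on its oxygens. The forecaster judged that C7-C5 would have no special weakening as a simple bond from a methylene carbon to the carbonyl carbon. The forecaster concluded that C9-O8 should be clearly longer than C7-C5 at the saddle point. The forecaster argued that the ring would have to stretch two strong bonds at once, and that the phenoxy and methyl groups would ease this without making it easy. The forecaster concluded that the transition state would be central, since bond breaking should have progressed while the diene should not yet be planar.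

We now leave the forecast for the calculation. The level is ωB97M-V/def2-TZVP//B3LYP-D3(BJ)/def2-SVP in the gas phase and the energies are given in electronic energy, unless something else is named; a barrier is counted from the reactant at its lowest located minimum. We take the two ends of the path to begin with, and between them stands a reaction energy of 2.7 kcal/mol in electronic energy between the separate, relaxed molecules of the two sides at ωB97M-V/def2-TZVP//B3LYP-D3(BJ)/def2-SVP in the gas phase. The climb to the saddle point comes next, and the calculation gives a barrier in electronic energy above the reactant at its lowest located minimum at ωB97M-V/def2-TZVP//B3LYP-D3(BJ)/def2-SVP in the gas phase that comes to 33.4 kcal/mol. The blind forecast of 36.0 kcal/mol for the barrier in electronic energy above the reactant at its lowest located minimum at ωB97M-V/def2-TZVP//B3LYP-D3(BJ)/def2-SVP in the gas phase came out 2.6 kcal/mol too high.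

Now the route between the ends. The path runs in one stage. The ring begins with a C7-C5 distance of 1.52 Å at the reactant end of the path and reaches a C7-C5 distance of 1.66 Å at the transition state. The forecast of 2.08 Å for C7-C5 came out 0.42 Å too long. The carbon-oxygen bond begins with a C9-O8 distance of 1.44 Å at the reactant end of the path and reaches a C9-O8 distance of 2.20 Å at the transition state. The forecast of 2.28 Å for C9-O8 came out 0.08 Å too long, which counts as a hit.

We turn from distances to bonding. The charges are IAO charges and the bond orders are of Wiberg's kind, in the IAO basis, at B3LYP-D3(BJ)/def2-SVP. The two breaking bonds appear as C7-C5 with a bond order of 0.75 at the transition state and C9-O8 with a bond order of 0.26. The new double bonds show up as C7-C6 with a bond order of 1.14, C3-C9 with a bond order of 1.46 and O8-C5 with a bond order of 1.46. The old double bond stands as C6-C3 with a bond order of 1.37. The saddle point carries a single imaginary frequency of 271i cm-1. Of the stretching of the two breaking bonds in the imaginary mode, C7-C5 makes up 18%, and of the stretching of the two breaking bonds in the imaginary mode, C9-O8 makes up 82%. C7-C5 has covered 22% of the way to its product bond order at the transition state, and C9-O8 has covered 71% of the way to its product bond order. The two breaking bonds have made 47% of their change in bond order on average, with a synchronicity of 0.46 at the transition state. Concerning the look of the saddle point, the blind forecast that the transition state would be central holds: the transition state is central.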